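How far can one get with this step by reasoning from the drawing alone: `C[CH:7]=[C:6]=O.C[Si](C)(C)CC[CH:4]=[O:2]>>C[Si](C)(C)CC[C@@H:4]1[C@@H:7](C)[C:6](=O)[O:2]1`?

Let us begin with what the forecaster had in front of it, and what it lacked. It saw the two structures, the bonds that change, the level, the medium and the question; it saw no number of the calculation, neither an energy nor a length. You and it start from the same drawing. As drawn, from left to right, this step is a [2+2] cycloaddition of a ketene with a carbonyl compound to a beta-lactone. Partner A is `C[CH:7]=[C:6]=O`, which bears C6 and C7, and partner B is `C[Si](C)(C)CC[CH:4]=[O:2]`, which bears O2 and C4.

Read the labels with care. C7 carries a methyl group and is doubly bonded to C6, and C6 also carries the ketene oxygen. C4 carries a hydrogen and a two-carbon chain ending in the trimethylsilyl group, and C4 is doubly bonded to O2. Two bonds form, C7-C4 and C6-O2. The drawn product holds a four-membered ring. Along the way C7-C6 and C4-O2 drop to single bonds.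

Now the reasoning from those structures. The forecaster reasoned that the methyl group on C7 and the chain on C4 should do little to the barrier. It judged that the silicon was too far away to stabilise any developing charge. The forecaster argued that the barrier should resemble that of a simple ketene with a simple aldehyde and no catalyst. It guessed a figure for that barrier. It reasoned that O2 should be the nucleophilic end and that C6 should be strongly electrophilic. The forecaster expected C6-O2 to be largely formed at the transition state, and it expected C7-C4 to be only starting. From this the forecaster concluded that the transition state would be central. It guessed a length for each of these two bonds as well.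

Now to what the calculation does with the same molecules. Along the path the bonds change in one stage, and the saddle point has a single imaginary frequency of 383i cm-1. C7-C4 makes up 27% of the stretching of the two forming bonds in the imaginary mode, and C6-O2 makes up 73% of the stretching of the two forming bonds in the imaginary mode.

Start with the carbon-carbon contact. The path ends with C7-C4 measuring 1.54 Å at the product end of the path, and the optimised saddle point shows C7-C4 measuring 2.42 Å at the transition state. The forecast of 2.40 Å for C7-C4 came out 0.02 Å too short, which counts as a hit.

Turn next to the carbon-oxygen contact. The same two places on the path give C6-O2 measuring 1.37 Å at the product end of the path and C6-O2 measuring 1.69 Å at the transition state. The forecast of 1.80 Å for C6-O2 came out 0.11 Å too long, which counts as a hit.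

The next question needs a convention of its own. The charges are IAO charges and the bond orders are of Wiberg's kind, in the IAO basis, at B3LYP-D3(BJ)/def2-SVP. The forming bonds show a bond order of 0.29 for C7-C4 at the transition state and a bond order of 0.52 for C6-O2. The two old double bonds stand at a bond order of 1.38 for C7-C6 and a bond order of 1.42 for C4-O2. C7-C4 stands at 30% of its change in bond order, and C6-O2 stands at 49% of its change in bond order. The two forming bonds have made 39% of their change in bond order on average. The blind forecast that the transition state would be central does not hold: the saddle point is early.

Charge moves as well: partner B has given up 0.08 e of charge at the transition state, and partner A has taken up 0.08 e of charge at the transition state. Between the frontier orbitals of the two partners, the gap from the HOMO of partner A to the LUMO of partner B at B3LYP-D3(BJ)/def2-SVP, 5.6 eV, and the gap from the HOMO of partner B to the LUMO of partner A at B3LYP-D3(BJ)/def2-SVP, 5.8 eV, are about the same.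

That leaves the energies, and you will want their convention first. Energies are given in electronic energy at B3LYP-D3(BJ)/def2-TZVP//B3LYP-D3(BJ)/def2-SVP in the gas phase, unless something else is named, and a barrier is counted from the separated molecules. For the step as a whole, the calculation has a reaction energy in electronic energy between the separate, relaxed molecules of the two sides at B3LYP-D3(BJ)/def2-TZVP//B3LYP-D3(BJ)/def2-SVP in the gas phase that comes to -29.2 kcal/mol.

What does the climb cost each partner? The electronic distortion energy of partner A at B3LYP-D3(BJ)/def2-SVP in the gas phase, 22.5 kcal/mol, is larger than that of partner B, 6.1 kcal/mol. The 22.5 kcal/mol of electronic energy to distort partner A, the 6.1 kcal/mol of electronic energy to distort partner B and the electronic interaction energy of -10.4 kcal/mol between them add up to the barrier of 18.2 kcal/mol in electronic energy above the separated molecules at B3LYP-D3(BJ)/def2-SVP in the gas phase.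

Continuum media were tried as well. Going from the gas phase to the SMD (solvation model based on density) continuum model of acetonitrile at B3LYP-D3(BJ)/def2-SVP, in electronic energy, lowers the barrier, counted from the separated molecules, by 1.3 kcal/mol. Going from the gas phase to the SMD (solvation model based on density) continuum model of toluene at B3LYP-D3(BJ)/def2-SVP, in electronic energy, moves the barrier, counted from the separated molecules, by 0.4 kcal/mol, which counts as about the same.

Last comes the height itself, method by method. On the geometries optimised at B3LYP-D3(BJ)/def2-SVP, the saddle point's and those of the minima on both sides, the barrier in electronic energy above the separated molecules in the gas phase comes to 18.2 kcal/mol at B3LYP-D3(BJ)/def2-SVP, 21.1 kcal/mol at M06-2X/6-31G(d), 16.5 kcal/mol at PBE0-D3(BJ)/def2-TZVP, 21.3 kcal/mol at ωB97X-D/def2-SVP and 20.1 kcal/mol at B3LYP-D3(BJ)/def2-TZVP. The blind forecast of 31.0 kcal/mol for the barrier in electronic energy above the separated molecules at B3LYP-D3(BJ)/def2-TZVP//B3LYP-D3(BJ)/def2-SVP in the gas phase came out 10.9 kcal/mol too high.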